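`CCC[NH2+:7][BH3-:6].COC[CH:2]=[O:9]>>CCC[NH:7][BH2:6].COC[CH2:2][OH:9]`

`CCC[NH2+:7][BH3-:6].C1CC1[CH:2]=[O:9]>>CCC[NH:7][BH2:6].C1CC1[CH2:2][OH:9]`

Each of the two reactions drawn here, read from left to right, is a transfer of two hydrogens from an amine borane to a carbonyl group.

The single change between the two structures is the group on C2 of the aldehyde: a methoxymethyl group in the methoxymethyl member, a cyclopropyl group in the cyclopropyl member. The methoxymethyl group is a methylene carbon bearing an ether oxygen with a methyl group on it; the cyclopropyl group is a ring of three carbons. C2 is the carbonyl carbon in each aldehyde, doubly bonded to O9 and carrying one hydrogen beside the varied group. The other reactant is the same molecule in both members, propylamine borane: N7 bears a propyl group and two hydrogens, one of them H7, with a formal positive charge, and B6 bears three hydrogens, one of them H6, with a formal negative charge. In both members the bonds H7-N7 and B6-H6 break, the bonds H7-O9 and H6-C2 form, and C2-O9 drops to a single bond. The varied group stands directly on C2, a reacting atom that gains a bond. One product is the same in both members, an uncharged aminoborane in which N7 keeps its propyl group and one hydrogen and B6 keeps two hydrogens. The other is a primary alcohol, with the former H6 on C2, the former H7 on O9, and the varied group on C2.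

Both levels are asked on one set of geometries, optimised at B3LYP-D3(BJ)/def2-SVP; the numbers compared are electronic energies in the gas phase; gaps of 1.0 kcal/mol or less are left uncalled; a barrier means, for both members, the height above the separated molecules.

At M06-2X/def2-TZVP the barrier is 3.2 kcal/mol for the methoxymethyl member and 4.9 kcal/mol for the cyclopropyl member, a gap of 1.7 kcal/mol with the methoxymethyl member as the lower.

The methoxymethyl member's barrier stands at 5.1 kcal/mol and the cyclopropyl member's at 6.7 kcal/mol at ωB97M-V/def2-TZVP; between the two lies a gap of 1.6 kcal/mol, the methoxymethyl member being the lower.

From M06-2X/def2-TZVP to ωB97M-V/def2-TZVP the methoxymethyl member's barrier moves by +1.9 kcal/mol and the cyclopropyl member's by +1.8 kcal/mol; the cyclopropyl member's barrier less the methoxymethyl member's makes a gap of +1.7 kcal/mol before the change and of +1.6 kcal/mol after, a move of 0.1 kcal/mol.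

For the 85 pairs counted in this class, which 88 reactions make up, barriers move by 1.9 kcal/mol in the median, gaps by 0.2 kcal/mol, each taken without its sign; in eight of ten pairs the gap moves by 0.3 kcal/mol at most; the order that is called at M06-2X/def2-TZVP, in 49 pairs, stands at ωB97M-V/def2-TZVP in 48, is turned round in none and is too close to call in 1; this pair is among those counted.

Turning to a further pair of the class, carry the gap over from M06-2X/def2-TZVP to ωB97M-V/def2-TZVP unchanged and allow 0.3 kcal/mol, which covers eight cases of ten; against a gap's 0.2 kcal/mol, a barrier's own median move is 1.9 kcal/mol: twice as much or more; these numbers are on the change of level alone, not on how true either level is.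

This pair's own move of the gap, 0.1 kcal/mol, lies within the 0.3 kcal/mol of eight in ten; the order of the two holds, with the methoxymethyl member the lower at M06-2X/def2-TZVP as at ωB97M-V/def2-TZVP.

How often such an estimate holds was counted on some computed cases of the class; for further cases it may hold less often.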